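What has to happen, bond by bond, to take this open chain to its ring: `C[C:11](=[CH2:9])/[CH:10]=[CH:5]\[CH:7]=[CH:1]/[C:8](C1OCCO1)=[CH2:3]>>C/[C:11]1=[CH:10]/[CH:5]=[CH:7]\[CH:1]=[C:8](\C2OCCO2)[CH2:3][CH2:9]1`?

Start with the bonds, and read them off the two drawings. C9-C3 forms, joining the two methylene ends of the chain. Nothing breaks outright as drawn; the double bonds shift along the chain. C9-C11 drops to a single bond, and so do C10-C5, C7-C1 and C8-C3. C11-C10 rises to a double bond, and so do C5-C7 and C1-C8.

Now look at what sits beside the reacting atoms. C11 carries a methyl group, right next to the methylene carbon C9. C8 carries a five-membered ring with two oxygen atoms, bound through the carbon between those oxygens, and C8 is the neighbour of C3. The new carbocycle in the product counts eight atoms.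

As drawn, from left to right, this step is an 8 pi electrocyclic ring closure of an octatetraene. The overall barrier would be counted from the lowest conformer of the tetraene; the reactant end of the computed path is a coiled form of the chain that lies above that conformer, so a height counted from that end is smaller and is not the overall barrier of the reaction.

Let us take the open questions one at a time, with the drawings beside us. A word on terms comes in here: charges are IAO charges and bond orders are Wiberg bond orders in the IAO basis.

How far apart are the two methylene carbons at the top of the path? The optimised structure has C9-C3 at 2.35 Å at the transition state, and the finished ring has C9-C3 at 1.53 Å at the product end of the path.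

How much of the new bond exists at that point? The calculation assigns a C9-C3 bond order of 0.28 at the transition state. C9-C3 has covered 25% of the way to its product bond order. The transition state is early.

And what about the bonds along the chain? Between the old double bonds the computed structure has a C11-C10 bond order of 1.28 at the transition state, a C5-C7 bond order of 1.32 and a C1-C8 bond order of 1.29. The chain ends of the tetraene carry a C9-C11 bond order of 1.54 and a C8-C3 bond order of 1.54. Its interior carries a C10-C5 bond order of 1.54 and a C7-C1 bond order of 1.53.

Does either methylene carbon take up or give away charge on the way to the new bond? For one of them the calculation sets -0.28 e on C9 at the reactant end of the path beside -0.26 e on C9 at the transition state. For the other it sets -0.26 e on C3 at the reactant end of the path beside -0.25 e on C3 at the transition state.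

Only now come the energies: how high is the barrier, and where does the step end? Energies are given in electronic energy at B3LYP-D3(BJ)/def2-SVP in the gas phase and a barrier is counted from the minimum at the reactant end of the path, unless something else is named. The climb comes out as a 1.9 kcal/mol barrier above the minimum at the reactant end of the path, in electronic energy at B3LYP-D3(BJ)/def2-SVP in the gas phase. The step ends with a reaction energy that comes to -24.5 kcal/mol between the minima at the two ends of the path, in electronic energy at B3LYP-D3(BJ)/def2-SVP in the gas phase.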